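Let us put the bonds that have to be made and broken on the board, in `C[C:4]([CH3:7])=[C:5](C)[N-:8][N+:9]#[C:10]c1ccoc1>>C[C:4](=[CH2:7])/[C:5](C)=[N:8]\[N:9]=[CH:10]\c1ccoc1`: H7-C7 breaks and H7-C10 forms. Reading along the chain, H7 starts on C7, a methyl carbon attached to C4, and ends on C10, the carbon that carries the five-membered ring. The drawn skeleton changes between those two ends as well. C7-C4 rises to a double bond, C4-C5 drops to a single bond, C5-N8 rises to a double bond, and N9-C10 goes from triple to double.

As drawn, from left to right, this step is a [1,6] shift of hydrogen from a methyl group, cis to the dipole on the far carbon of the vinyl group, to the nitrile carbon of an N-vinyl nitrile imine, giving an azine. This shift is one of two rival steps of this nitrile imine, and this calculation does not show it to beat the other, ring closure to a 4H-pyrazole.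

How high is the barrier for this move? And when we say "the barrier", which number do we mean? Let us fix our terms: the setting, unless another is named: electronic energy, ωB97M-V/def2-TZVP//B3LYP-D3(BJ)/def2-SVP, the gas phase, with a barrier measured from the reactant at its lowest located minimum. For the saddle point that carries H7 across, the calculation finds a barrier of 25.0 kcal/mol in electronic energy above the reactant at its lowest located minimum at ωB97M-V/def2-TZVP//B3LYP-D3(BJ)/def2-SVP in the gas phase.

Now we keep that saddle point and go through the kinds of energy. With the zero-point term included, we have a barrier of 22.1 kcal/mol in electronic energy with zero-point energy above the reactant at its lowest located minimum at ωB97M-V/def2-TZVP//B3LYP-D3(BJ)/def2-SVP in the gas phase. Enthalpy gives a barrier of 21.3 kcal/mol in enthalpy above the reactant at its lowest located minimum at ωB97M-V/def2-TZVP//B3LYP-D3(BJ)/def2-SVP in the gas phase.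

The free energy of activation is the free-energy difference between the saddle point and the reactant, the quantity that enters the rate constant of transition state theory. The harmonic treatment gives a barrier of 23.5 kcal/mol in free energy (harmonic, 1 atm) above the reactant at its lowest located minimum at ωB97M-V/def2-TZVP//B3LYP-D3(BJ)/def2-SVP in the gas phase. Handling the low modes in the other way, we write down a barrier of 23.0 kcal/mol in free energy (low modes after Grimme, 1 atm) above the reactant at its lowest located minimum at ωB97M-V/def2-TZVP//B3LYP-D3(BJ)/def2-SVP in the gas phase. Then we change the standard state and find a barrier of 23.5 kcal/mol in free energy (harmonic, 1 M) above the reactant at its lowest located minimum at ωB97M-V/def2-TZVP//B3LYP-D3(BJ)/def2-SVP in the gas phase. The low-mode treatment in that standard state gives a barrier of 23.0 kcal/mol in free energy (low modes after Grimme, 1 M) above the reactant at its lowest located minimum at ωB97M-V/def2-TZVP//B3LYP-D3(BJ)/def2-SVP in the gas phase.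

What happens when we keep the structures and change the functional? Side by side, with the saddle point and the minima on both sides kept as optimised at B3LYP-D3(BJ)/def2-SVP, the barrier in electronic energy above the reactant at its lowest located minimum in the gas phase comes to 23.7 kcal/mol at B3LYP-D3(BJ)/def2-SVP, 26.9 kcal/mol at M06-2X/def2-TZVP, 23.0 kcal/mol at PBE0-D3(BJ)/def2-TZVP, 24.1 kcal/mol at ωB97X-D/def2-SVP and 25.0 kcal/mol at ωB97M-V/def2-TZVP. We can also compare each one with the functional of the geometry, pair by pair. In the first pair, going from B3LYP-D3(BJ)/def2-SVP to M06-2X/def2-TZVP//B3LYP-D3(BJ)/def2-SVP, in electronic energy in the gas phase, raises the barrier, counted from the reactant at its lowest located minimum, by 3.2 kcal/mol. In the second, going from B3LYP-D3(BJ)/def2-SVP to PBE0-D3(BJ)/def2-TZVP//B3LYP-D3(BJ)/def2-SVP, in electronic energy in the gas phase, moves the barrier, counted from the reactant at its lowest located minimum, by 0.7 kcal/mol: the two values count as about the same. In the third, going from B3LYP-D3(BJ)/def2-SVP to ωB97X-D/def2-SVP//B3LYP-D3(BJ)/def2-SVP, in electronic energy in the gas phase, moves the barrier, counted from the reactant at its lowest located minimum, by 0.4 kcal/mol: the two values count as about the same.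

Last come the continuum media, two models for each of two solvents. At B3LYP-D3(BJ)/def2-SVP, in electronic energy, a conductor-like polarizable continuum model of acetonitrile in place of the gas phase moves the barrier, counted from the reactant at its lowest located minimum, by 0.8 kcal/mol: the two values count as about the same. With the other model, at B3LYP-D3(BJ)/def2-SVP, in electronic energy, the SMD (solvation model based on density) continuum model of acetonitrile in place of the gas phase moves the barrier, counted from the reactant at its lowest located minimum, by 0.3 kcal/mol: the two values count as about the same. For the second solvent, at B3LYP-D3(BJ)/def2-SVP, in electronic energy, a conductor-like polarizable continuum model of toluene in place of the gas phase moves the barrier, counted from the reactant at its lowest located minimum, by 0.4 kcal/mol: the two values count as about the same. Its other model completes the set: at B3LYP-D3(BJ)/def2-SVP, in electronic energy, the SMD (solvation model based on density) continuum model of toluene in place of the gas phase moves the barrier, counted from the reactant at its lowest located minimum, by 0.4 kcal/mol: the two values count as about the same.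

Where does the step lead? The azine lies at a -24.5 kcal/mol reaction energy in electronic energy between the minima at the two ends of the path at B3LYP-D3(BJ)/def2-SVP in the gas phase. The path ends with a -30.5 kcal/mol reaction energy in electronic energy between the minima at the two ends of the path at ωB97M-V/def2-TZVP//B3LYP-D3(BJ)/def2-SVP in the gas phase.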